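Two bonds have to be made and one has to be broken in `CC(C)(CC#N)[C:1]#[CH:4].C1CO[BH:3]O1>>CC(C)(CC#N)/[CH:1]=[CH:4]/[B:3]1OCCO1`: C4-B3 and C1-H3 form, and B3-H3 breaks. As drawn, from left to right, this step is a hydroboration of an alkyne by a free monomeric borane, boron and hydrogen adding to one side over four centres. The alkyne `[CH:4]#[C:1]C(C)(C)CC#N` is terminal: C4 carries one hydrogen, and C1 is bonded to a quaternary carbon that bears two methyl groups and a methylene group with the cyano group on it. The borane `[BH:3]1OCCO1` is a ring of five atoms: one boron, two oxygens and two carbons. B3 is the boron of that ring, bonded to both oxygens, and H3 is the hydrogen on it. The product as drawn, `CC(C)(/[CH:1]=[CH:4]/[B:3]1OCCO1)CC#N`, has B3 on C4 and the former H3 on C1, and C4-C1, triple in the alkyne, is double there. C4 ends up bonded to B3, its own hydrogen and C1; C1 is bonded to the former H3, C4 and the quaternary carbon. B3 and the quaternary carbon stand on opposite sides of that double bond as drawn, so B3 and H3 stand on the same side. The ring, the cyano group and the two methyl groups appear unchanged on both sides of the arrow. The atoms in question are C1, C4, B3 and H3.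

Here by bond order is meant the Wiberg bond order in the IAO basis, and the step can be followed through that quantity and the lengths of C4-B3, C1-H3 and B3-H3. For the energies, unless the sentence names something else, read every energy as electronic energy at B3LYP-D3(BJ)/def2-SVP in the gas phase and every barrier as measured from the complex of the two partners. Along the path the bonds change in one stage. The atoms to look at near the reactant end are B3, C4 and C1. 1% into the stretch of the path in which the bonds change, the electronic energy at B3LYP-D3(BJ)/def2-SVP in the gas phase stands at 19.8 kcal/mol above the complex of the two partners; C4-B3 is 2.35 Å long (bond order 0.14), C1-H3 is 2.33 Å long (0.00), B3-H3 is 1.20 Å long (0.92).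

Where does the transition state lie? The transition state is reached at 40% of the stretch of the path in which the bonds change. What do C4-B3, C1-H3 and B3-H3 look like at that saddle point? 40% into the stretch of the path in which the bonds change, the electronic energy at B3LYP-D3(BJ)/def2-SVP in the gas phase stands at 37.5 kcal/mol above the complex of the two partners; C4-B3 is 1.75 Å long (bond order 0.55), C1-H3 is 1.71 Å long (0.16), B3-H3 is 1.27 Å long (0.66). How high does it stand? The calculation gives a 37.5 kcal/mol barrier above the complex of the two partners, in electronic energy at B3LYP-D3(BJ)/def2-SVP in the gas phase, beside a 37.2 kcal/mol barrier above the complex of the two partners, in electronic energy at ωB97M-V/def2-TZVP//B3LYP-D3(BJ)/def2-SVP in the gas phase. How far have the three bonds come on their way there? Early or late is judged here by the bond orders: on average the three forming and breaking bonds have come 34% of their way at the transition state (early under 40%, late over 60%), which makes it early; the place on the way, in per cent of the stretch, is a second measure.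

On the product side of the saddle, attention turns to C1-H3 and B3-H3. 99% into the stretch of the path in which the bonds change, the electronic energy at B3LYP-D3(BJ)/def2-SVP in the gas phase stands at 12.4 kcal/mol below the complex of the two partners; C4-B3 is 1.54 Å long (bond order 0.95), C1-H3 is 1.11 Å long (0.88), B3-H3 is 1.97 Å long (0.04). From the point at 99% of that stretch the energy has 33.4 kcal/mol yet to fall to the minimum at the product end of the path. In the calculation, the step has a -45.8 kcal/mol reaction energy between the minima at the two ends of the path, in electronic energy at B3LYP-D3(BJ)/def2-SVP in the gas phase.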